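Question: how does the ring of `Oc1ccon1` close to the bicyclic isomer `OC1=C[C@@H]2ON12`, where on the path does the transition state lie, and how high is the barrier?

Start from the structures as drawn, `O[c:1]1[n:7]o[cH:8][cH:6]1>>O[C:1]1=[CH:6][C@@H:8]2O[N:7]12`. The reactant is a five-membered ring. C1 carries a hydroxyl group and is bonded to N7 and to C6. N7 is bonded to the ring oxygen, and that oxygen is bonded to C8. C8 and C6 each carry one hydrogen and are bonded to each other. N7 and C8 are thus both neighbours of the ring oxygen. In the product the N7-C8 bond forms. This gives a three-membered ring of N7, the oxygen and C8, joined along one edge to a four-membered ring of C1, C6, C8 and N7. The hydroxyl group stays on C1. The drawn double bond of the product lies between C1 and C6.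

What would one say from the structures alone? The forecaster reasoned that the closure gives up the stabilisation of the delocalised ring and builds two small rings at once. It reasoned that both features are costly, so the product should lie well above the reactant. The hydroxyl group was thought to help the reactant somewhat and to do nothing much for the product. From this the forecaster concluded that the transition state should look like the product, and it guessed a late one. The forecaster pictured the motion as a single closure with no intermediate, so the path should run in one stage. The barrier was expected to pay for the lost delocalisation and for the two small rings.

Now the calculation. Two conventions come in here: barriers are counted from the minimum at the reactant end of the path; unless something else is named they are given in electronic energy, in the gas phase, at B3LYP-D3(BJ)/def2-SVP, and the bond orders are of Wiberg's kind, in the IAO basis.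

Follow the path from the reactant end and watch the distance between N7 and C8. At the top of the profile, at 20% of the stretch of the path in which the bonds change the electronic energy at B3LYP-D3(BJ)/def2-SVP in the gas phase is 96.8 kcal/mol above the minimum at the reactant end of the path, with N7-C8 at 1.86 Å (bond order 0.43). For the location of the saddle point, the transition state lies at 20% of the stretch of the path in which the bonds change. On that matter, the blind forecast that the transition state would be late does not hold: judged by how far the bond changes have come, the transition state is early.

The climb comes out as a barrier of 96.8 kcal/mol in electronic energy above the minimum at the reactant end of the path at B3LYP-D3(BJ)/def2-SVP in the gas phase. A single-point energy on the same geometry gives a barrier of 93.1 kcal/mol in electronic energy above the minimum at the reactant end of the path at ωB97M-V/def2-TZVP//B3LYP-D3(BJ)/def2-SVP in the gas phase. The blind forecast of 62.0 kcal/mol for the barrier in electronic energy above the minimum at the reactant end of the path at B3LYP-D3(BJ)/def2-SVP in the gas phase was 34.8 kcal/mol too low.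

Beyond the saddle point the thing to look at is again the new bond and the energy that goes with it. Toward the product end, at 71% of the stretch of the path in which the bonds change the electronic energy at B3LYP-D3(BJ)/def2-SVP in the gas phase is 85.1 kcal/mol above the minimum at the reactant end of the path, with N7-C8 at 1.64 Å (bond order 0.81).

Concerning the shape of the profile, the blind forecast that the path would run in one stage holds: the path has a single stage.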